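Problem as set: for `N[C:2](=[O:8])[CH2:5][CH2:9]O>>N[C:2]([O:8][CH2:9]O)=[CH2:5]`, how high is the barrier above the reactant, and which of the two bonds, C5-C9 or O8-C9, is further along at the transition state? The convention for the answer comes next. The energies at B97-D3/def2-mSVP are electronic energies with zero-point energy in the gas phase, each side as the set optimised it: the energies and the saddle point come from the data set of Grambow, Pattanaik and Green, which checked that the motion of the imaginary mode fits the bonds that change and reports no path followed down from the saddle point. Ours, at B3LYP-D3(BJ)/def2-SVP on the set's geometries, are the bond orders (Wiberg, IAO basis), the IAO charges and any energy named at that level.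

Solution. Read the structures. In the reactant `N[C:2](=[O:8])[CH2:5][CH2:9]O` the hydroxymethyl carbon C9 is bonded to C5, the methylene carbon next to the amide carbon C2. In the product `N[C:2]([O:8][CH2:9]O)=[CH2:5]` C9 is bonded to the oxygen O8. So C5-C9 breaks and O8-C9 forms. C2-O8 drops to a single bond, and C2-C5 rises to a double bond. The reacting atoms C2, C5, C9 and O8 make a ring of four atoms at the transition state.

What would one guess from that alone? The forecaster reasoned that moving a saturated carbon through a four-membered ring should be costly. It reasoned that the hydroxyl group on C9 could stabilise positive charge there, and that the remaining fragment would carry negative charge, which it mistakenly took to be shared with the amino group; in such an enolate the charge is shared between O8 and C5. The forecaster expected this polar character to bring the barrier down from that of a pure hydrocarbon shift. For the geometry the forecaster expected both partial bonds to be long, with O8-C9 expected to be the shorter one.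

Now the energies. The calculation gives a barrier above the reactant that comes to 72.1 kcal/mol. On the barrier: the blind forecast of 58.0 kcal/mol for the barrier came out 14.1 kcal/mol too low. The two sides differ by a 27.9 kcal/mol reaction energy. For the way back the calculation gives a reverse barrier of 44.2 kcal/mol above the product.

Next the geometry. The calculated saddle point has 2.26 Å for O8-C9 and 2.56 Å for C5-C9 at the transition state. On the forming bond: the forecast of 2.05 Å for O8-C9 came out 0.21 Å too short. On the breaking bond: the forecast of 2.15 Å for C5-C9 came out 0.41 Å too short.

How far has each bond come? In bond order, C5-C9 stands at 69% of its change in bond order, and O8-C9 stands at 27% of its change in bond order. As for charge on the migrating carbon, the calculation gives a charge of -0.03 e on C9 in the reactant and a charge of 0.09 e on C9 at the transition state. For its old partner it gives a charge of -0.30 e on C5 in the reactant and a charge of -0.57 e on C5 at the transition state.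

In short: a barrier of 72.1 kcal/mol above the reactant at B97-D3/def2-mSVP; C5-C9 further along than O8-C9 at the transition state.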